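The bonds to be made and broken are read from the two sides of the reaction as drawn, `CC[C:2]#[N+:4][N-:8][C:9](OC)=[O:5]>>CC[c:2]1[n:4][n:8][c:9](OC)[o:5]1`. The step drawn here, read from left to right, is a ring closure of an N-acyl nitrile imine to a 1,3,4-oxadiazole. The ring closes through the carbonyl oxygen of the alkoxycarbonyl group on nitrogen, not through that group's alkoxy oxygen. The reactant on the left is an open chain, with a positive formal charge on N4 and a negative one on N8. The product on the right is a neutral five-membered ring that carries no formal charge. One new bond stands on the product side: C2-O5 forms, and it joins the carbon of the nitrile imine unit to the carbonyl oxygen. No link between two atoms is gone, and the remaining changes in the drawing are changes of multiplicity. C2-N4, triple in the reactant, drops to a double bond in the ring as written with alternating bonds. C9-O5 drops to a single bond. N8-C9 rises to a double bond. An ethyl group sits on C2 and a methoxy group on C9. A single level serves throughout, B3LYP-D3(BJ)/def2-SVP in the gas phase, for geometries and harmonic frequencies too; for both reaction energies the reactant side's energy is taken off the product side's: a difference between the reactant and the product, each at its lowest located minimum; the class is one in which one molecule becomes another; free energies are for ideal gases at 298.15 K, each species at 1 atm. In electronic energy the reaction energy is -21.9 kcal/mol, in free energy -17.6 kcal/mol: this step's correction comes to +4.3 kcal/mol. The correction splits into +0.7 kcal/mol from zero-point energy and thermal enthalpy and +3.6 kcal/mol from the entropy term. Across all classes, over 14,077 computed steps in which one molecule becomes another (none larger than 26 non-hydrogen atoms), 0.0 kcal/mol is the median correction, and from -1.7 kcal/mol to +2.8 kcal/mol lie four in five; for a step whose class is not counted, that gives: the electronic reaction energy as it stands, margin 2.8 kcal/mol. Within the class, over 134 counted steps, the correction has its median at +3.7 kcal/mol; +3.3 kcal/mol to +4.4 kcal/mol holds four of five; this step lies inside that range. To estimate the reaction energy in free energy of a further step of this class, add 3.7 kcal/mol to its electronic reaction energy and allow 0.7 kcal/mol (how far that range reaches from its median); what the margin covers is the correction's spread, not the error of a reaction energy. Here the rule by the count of molecules leaves -21.9 kcal/mol as it stands, and the calculation gives -17.6 kcal/mol: a gap of 4.3 kcal/mol, outside that rule's margin of 2.8 kcal/mol. With the class's median instead, -21.9 kcal/mol plus 3.7 kcal/mol makes -18.2 kcal/mol, 0.6 kcal/mol away from the computed -17.6 kcal/mol, inside the class's margin of 0.7 kcal/mol; the nearer estimate is the class's. With the geometries unchanged, a better level, ωB97M-V/def2-TZVP, gives this step an electronic reaction energy of -29.8 kcal/mol.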